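Student: In this rearrangement the formyl group seems to hop from one carbon to another; how does that look when you walk along the computed path?

Let us stand at the reactant end and simply read the structure, `C/[CH:9]=[C:4](\N)[C@@H:3](O)[CH:5]=O`. The atom C3 carries a hydroxyl group and the formyl carbon C5. Next to C3 sits C4, which bears the amino group and is drawn with a double bond to C9. C9 in turn holds a methyl group and a hydrogen. Now read the product, `C[C@@H:9]([CH:5]=O)/[C:4](N)=[CH:3]\O`. There the formyl carbon C5 is attached to C9, and C3 keeps only its hydroxyl group and a hydrogen. So the bookkeeping is short. C5-C9 forms. C3-C5 breaks. C3-C4 rises to a double bond, and C4-C9 drops to a single bond. The whole change, written out, is `C/[CH:9]=[C:4](\N)[C@@H:3](O)[CH:5]=O>>C[C@@H:9]([CH:5]=O)/[C:4](N)=[CH:3]\O`. The reacting atoms C3, C4, C9 and C5 make up a ring of four atoms at the transition state.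

That leaves several things open which the drawings alone do not tell us. Where do the atoms stand when the bond changes begin, and what is the energy there? How high is the top of the path? Where along the path does the top lie? And do the changes at C5 come together, or one after the other?

Two conventions are needed for the walk. On the energies: unless something else is named, an energy here is an electronic energy at B3LYP-D3(BJ)/def2-SVP in the gas phase, and a barrier is counted from the minimum at the reactant end of the path. On the bonds: the bond orders are of Wiberg's kind, in the IAO basis.

Look at the formyl carbon C5 and its two partners, C3 and C9, at the start of the stretch. In the calculation, at 1% of the stretch of the path in which the bonds change the electronic energy at B3LYP-D3(BJ)/def2-SVP in the gas phase is 16.0 kcal/mol above the minimum at the reactant end of the path, with C5-C9 at 2.48 Å (bond order 0.10), C3-C5 at 1.54 Å (0.93).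

The next thing to watch is the top of the path, where C5 sits between its two partners. The location comes as follows: the transition state lies at 49% of the stretch of the path in which the bonds change. At that place the distances from C5 to either side are the thing to note: at 49% of the stretch of the path in which the bonds change the electronic energy at B3LYP-D3(BJ)/def2-SVP in the gas phase is 42.2 kcal/mol above the minimum at the reactant end of the path, with C5-C9 at 1.78 Å (bond order 0.65), C3-C5 at 1.77 Å (0.66). The climb itself comes out as a 42.2 kcal/mol barrier in electronic energy above the minimum at the reactant end of the path at B3LYP-D3(BJ)/def2-SVP in the gas phase. On the same geometries, a second method gives a 43.4 kcal/mol barrier in electronic energy above the minimum at the reactant end of the path at ωB97M-V/def2-TZVP//B3LYP-D3(BJ)/def2-SVP in the gas phase.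

Now pass over the top and look at the same distances at the other end of the stretch, with the formyl group beside the methyl group on C9. The computed path shows that at 97% of the stretch of the path in which the bonds change the electronic energy at B3LYP-D3(BJ)/def2-SVP in the gas phase is 10.8 kcal/mol above the minimum at the reactant end of the path, with C5-C9 at 1.52 Å (bond order 0.95), C3-C5 at 2.51 Å (0.11).

You can set these three snapshots side by side for yourself and read off what has happened to each distance and each bond order.

One of our questions is still open, the one on the sequence of events. For this the path is judged over its whole stretch, and the finding is that along the path C3-C5 lags behind C5-C9.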